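`CCC[C:6](CCC)=[N+:2](C)[BH3-:5]`

Two unbranched propyl chains sit on C6, each joined through its end carbon, so the two groups at that carbon are alike as drawn. Next to C6 stands N2, which carries a methyl group and the boron atom B5, and B5 bears three hydrogens, H5 among them. The step as drawn is `CCC[C:6](CCC)=[N+:2](C)[BH3-:5]>>CCC[CH:6](CCC)[N:2](C)[BH2:5]`. The step drawn here, read from left to right, is a hydride shift from boron to carbon in the Lewis adduct of a borane and an imine. The step starts from the Lewis adduct of the borane and the imine, and the B-N bond stays; the saddle point and the path are computed here for that adduct alone, in the gas phase.

The left side, `[BH3-:5][N+:2](C)=[C:6](CCC)CCC`, has a carbon-nitrogen double bond between C6 and N2, and C6 bears no hydrogen there. Its formal charges stand on neighbouring atoms: plus on N2 and minus on B5. H5 is bonded to B5 alone. The right side, `[BH2:5][N:2](C)[CH:6](CCC)CCC`, has no formal charges. In this molecule C6 has four neighbours, namely the former H5, N2 and the two propyl chains, while B5 has three, namely N2 and two hydrogens. N2 has three single bonds, to C6, to B5 and to the methyl group. One bond is new on the product side, H5-C6, and one is gone, B5-H5. C6-N2 drops to a single bond.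

Both levels are run on one set of geometries, from B3LYP-D3(BJ)/def2-SVP; reaction energies are differences between the reactant and the product, each at its lowest located minimum; electronic energies in the gas phase are used throughout. At B3LYP-D3(BJ)/def2-SVP this step's reaction energy is -23.3 kcal/mol; at B3LYP-D3(BJ)/def2-TZVP it is -21.3 kcal/mol: the reaction energy shifts by +2.0 kcal/mol. Over 90 counted steps of this class, the median shift is +1.3 kcal/mol and eight of ten fall between +0.9 kcal/mol and +1.6 kcal/mol; among those counted, this step lies over that span. As to a further step of the class, the class's rule gives its reaction energy at B3LYP-D3(BJ)/def2-TZVP as the one at B3LYP-D3(BJ)/def2-SVP plus 1.3 kcal/mol, usually to within 0.4 kcal/mol, as far as that span reaches from the median; it is the shift's spread that the margin measures: how near either level comes to the true value is another matter. On this step: -23.3 kcal/mol plus 1.3 kcal/mol gives -22.0 kcal/mol; the calculation at B3LYP-D3(BJ)/def2-TZVP has -21.3 kcal/mol, a gap of 0.7 kcal/mol, outside the margin.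

How often such an estimate holds was counted on some computed cases of the class; for further cases it may hold less often.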